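The bonds that have to be made and changed can be read from the labelled reaction: `COc1cccc(/[CH:8]=[CH:1]/C(=[OH+])[CH:5]=[CH2:2])c1>>COc1cccc([C@H:8]2[CH2:2][CH+:5]C(O)=[CH:1]2)c1`. The step drawn here, read from left to right, is a Nazarov cyclisation. The reactant carries one positive charge, drawn on the oxygen of a protonated carbonyl group. The carbonyl carbon, which has no label, is bonded to C1 on one side and to C5 on the other. On the C5 side stands a vinyl group: C5 bears one hydrogen and is doubly bonded to C2, a terminal methylene carbon. On the C1 side stands another alkene: C1 bears one hydrogen and is doubly bonded to C8, and this double bond is drawn trans. C8 bears one hydrogen and the aryl group, a benzene ring with a methoxy group meta to the point of attachment. The chain C8, C1, carbonyl carbon, C5, C2 therefore runs over five carbon atoms, and its two ends, C8 and C2, are unbonded in the reactant. Joining those ends makes the one new bond of the step: C2-C8 forms. C2-C5 drops to a single bond. C1-C8 drops to a single bond. The product is a five-membered carbocycle closed by C2-C8, and it holds C8, C2, C5, the former carbonyl carbon and C1. C8 is now a stereocentre bearing the aryl group and one hydrogen; C2 is a ring methylene; the oxygen is a hydroxyl group on a carbon doubly bonded to C1; and the positive charge is drawn on C5, which bears one hydrogen. B3LYP-D3(BJ)/def2-SVP, gas phase, for energies, geometries and harmonic frequencies alike; in this class one molecule passes through the saddle point, and both barriers count from the reactant at its lowest located minimum. Vibrations keep half a quantum each even at absolute zero: the zero-point energy; its change on the way to the saddle point goes into the barrier. This reaction's barrier: 26.8 kcal/mol in electronic energy, 26.0 kcal/mol with zero-point energy; the correction is -0.8 kcal/mol. Four in five of 133 counted reactions of the class show a correction from -1.0 kcal/mol to -0.5 kcal/mol, median -0.8 kcal/mol. A margin of 0.3 kcal/mol around the electronic barrier less 0.8 kcal/mol took in at least four in five of these reactions: keep it for a further reaction. 26.8 kcal/mol less 0.8 kcal/mol leaves 26.0 kcal/mol; computed: 26.0 kcal/mol; the gap, 0.0 kcal/mol, lies inside the margin.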